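What does one ethyl group do to a step when it sits on the very carbon that gains a new bond? The ethyl member is drawn as `Cl[C:3]([CH:4]=[C:5]=[O:1])=[O:6].CC[CH:9]=[O:2]>>CC[C@H:9]1[O:6][C:3](Cl)=[CH:4][C:5](=[O:1])[O:2]1`, the hydrogen member as `Cl[C:3]([CH:4]=[C:5]=[O:1])=[O:6].[CH2:9]=[O:2]>>Cl[C:3]1=[CH:4][C:5](=[O:1])[O:2][CH2:9][O:6]1`. Both start from `O=C=CC(=O)Cl`; its carbonyl partner is `CCC=O` in one member and `C=O` in the other.

Before any talk of energy, the drawing has to be read. C3 carries the chlorine and O6, C4 links C3 to C5, and C5 carries O1. In the product C9 is joined to both O6 and O2, and a ring closes through C3, C4 and C5. Two bonds form, O6-C9 and C5-O2. O6-C3 drops to a single bond, C3-C4 rises to a double bond, and C4-C5 and C9-O2 each drop to a single bond.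

The group that varies stands on C9, an atom that gains a bond. O2, its carbonyl neighbour, gains the other one. Two things are open. What happens to the barrier? And what happens at the saddle point, both at C9 and one atom along, at O2?

A barrier needs a convention before it means anything: energies are given in electronic energy at ωB97M-V/def2-TZVP//B3LYP-D3(BJ)/def2-SVP in the gas phase, unless something else is named, and a barrier is counted from the separated molecules. In the calculation, going from the hydrogen member to the ethyl member lowers the barrier in electronic energy above the separated molecules at ωB97M-V/def2-TZVP//B3LYP-D3(BJ)/def2-SVP in the gas phase by 2.5 kcal/mol, from 5.1 kcal/mol to 2.6 kcal/mol.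

One number names no atom, and the structures have to be opened. For what follows, by bond order is meant the Wiberg bond order in the IAO basis, by charge the IAO charge, at B3LYP-D3(BJ)/def2-SVP. Where on the path do the saddle points stand? Here the transition state is early in both members.

Start at the carbon that carries the group: how long is O6-C9 in each member? In the optimised structures, O6-C9 at the transition state of the hydrogen member, 2.16 Å, is shorter than that bond at the transition state of the ethyl member, 2.22 Å. What about the bond one atom along? For that distance, C5-O2 at the transition state of the hydrogen member, 1.95 Å, is longer than that bond at the transition state of the ethyl member, 1.83 Å.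

Comparing across members still leaves open how the two bonds stand within each member. For the hydrogen member, O6-C9 at the transition state of the hydrogen member, 2.16 Å, is longer than C5-O2, 1.95 Å. For the ethyl member, C5-O2 at the transition state of the ethyl member, 1.83 Å, is shorter than O6-C9, 2.22 Å. Which bond has come further there? The computed structure answers that at the transition state of the ethyl member, C5-O2 is further along than O6-C9.

Lengths are only half of what can be asked of a forming bond; what charge do its atoms carry? On the substituted carbon, the charge on C9 at the transition state of the hydrogen member, 0.18 e, is more negative than that at the transition state of the ethyl member, 0.31 e. On its partner across the new bond, the charge on O6 at the transition state of the hydrogen member, -0.39 e, is more positive than that at the transition state of the ethyl member, -0.42 e. At the other bond, the two members are about the same in the charge on C5 and the charge on O2, all at the transition state.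

Where does the step end? On the product side, the reaction energy in electronic energy between the separate, relaxed molecules of the two sides at ωB97M-V/def2-TZVP//B3LYP-D3(BJ)/def2-SVP in the gas phase for the hydrogen member, -25.1 kcal/mol, is lower than that for the ethyl member, -22.9 kcal/mol.

A careful reader also asks what the barriers look like at the level of the geometries. The calculation has it that the barrier in electronic energy above the separated molecules at B3LYP-D3(BJ)/def2-SVP in the gas phase for the hydrogen member, 0.4 kcal/mol, is higher than that for the ethyl member, -1.8 kcal/mol.

Does the barrier go along with the C5-O2 distance at the transition state?

In this pair the lower barrier in electronic energy above the separated molecules at ωB97M-V/def2-TZVP//B3LYP-D3(BJ)/def2-SVP in the gas phase goes with the shorter C5-O2 distance at the transition state.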